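The forecaster saw the two drawn structures, the list of bonds that change, the level and the medium. It saw no energy, no length and no geometry of the saddle point. The reactant is `C=[C:2]([CH:3]=O)/[CH:5]=[CH:4]/O` and the product is `C=[C:2]=[CH:5][C@H:4](O)[CH:3]=O`. In the reactant the formyl carbon C3 is bonded to C2, which also bears a terminal methylene group and the vinyl unit made of C5 and C4, and C4 bears the hydroxyl group. In the product C3 is bonded to C4. Between the two drawings C3-C4 forms and C2-C3 breaks. C2-C5 rises to a double bond, and C4-C5 drops to a single bond. The four reacting atoms C2, C3, C4 and C5 make up a four-membered ring at the transition state.

The forecaster reasoned that the hydroxyl group would push electron density toward C4, and so mistook C4 for the nucleophilic carbon of the enol, which is C5. It thought that the carbonyl group would make C3 electrophilic. On that mistaken view of C4, the shift was pictured by the forecaster as an attack of an enol carbon on an acyl carbon while the old bond loosens, and this polar help was expected to bring the barrier below that of a shift of a saturated carbon in a plain hydrocarbon. The forecaster argued that the migrating carbon would have to be bound to both termini at once, and it expected distortion and a loss of conjugation to keep the cost up. Both partial bonds should therefore be stretched, in the forecaster's view. The forming bond was expected to be the longer of the two, since the forecaster pictured the acyl carbon approaching from a distance. The forecaster assumed that the two sides would differ little in energy, so it expected a central transition state.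

Now the geometry of the saddle point. The calculation gives 1.94 Å for C3-C4 and 1.88 Å for C2-C3 at the transition state. A word on terms: by bond order is meant the Wiberg bond order in the IAO basis, by charge the IAO charge, at B3LYP-D3(BJ)/def2-SVP on the data set's geometries. On how far each of the two bonds has changed, the calculation gives this much: C3-C4 has made 49% of its change in bond order at the transition state, and C2-C3 has made 49% of its change in bond order. The two bonds of the carbon chain appear in the calculation as C2-C5 with a bond order of 1.58 and C4-C5 with a bond order of 1.22.

The energies need a convention: the level is B3LYP-D3/TZVP in the gas phase and the energies are given in electronic energy, unless something else is named; a barrier is counted from the reactant as the data set optimised it on its own. The saddle point and the energies, at B3LYP-D3/TZVP, come from the RGD1 data set, which assigned the saddle point to this reaction with a trained classifier and reports no path followed from it at a DFT level; ours, on the data set's geometries, are the bond orders and charges, at B3LYP-D3(BJ)/def2-SVP. For the forward direction the calculation gives a barrier of 81.9 kcal/mol in electronic energy at B3LYP-D3/TZVP in the gas phase (above the reactant as the data set optimised it on its own). Between the two sides it gives a reaction energy of 20.7 kcal/mol in electronic energy at B3LYP-D3/TZVP in the gas phase (between the molecules of the two sides, each as the data set optimised it on its own). At this level the calculation puts the two sides further apart in energy than the forecaster assumed. For the way back it gives a 61.3 kcal/mol reverse barrier in electronic energy at B3LYP-D3/TZVP in the gas phase (above the product as the data set optimised it on its own).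

The verdicts come item by item. On the forming bond: the blind forecast of 2.20 Å for C3-C4 at the transition state was 0.26 Å too long. On the breaking bond: the forecast of 2.05 Å for C2-C3 was 0.17 Å too long. On the position of the transition state: the blind forecast that the transition state would be central holds: this is a central transition state. On the barrier: the blind forecast of 34.0 kcal/mol for the barrier in electronic energy at B3LYP-D3/TZVP in the gas phase (above the reactant as the data set optimised it on its own) was 47.9 kcal/mol too low.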